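`C=[C:9]1C[C:8](C)=[N:12][N:10]=[N:4]1>>C=[C:9]1C[C:8]1(C)[N:12]=[N+:10]=[N-:4]` is the first reaction, and `O=c1cc[nH][cH:5][n:7]1>>O=c1cc[nH+][c-:5][nH:7]1` is the second reaction. Which has the higher barrier, the opening of a ring with three nitrogens in a row to an azide on a three-membered carbon ring, or the shift of a ring hydrogen from carbon to the neighbouring nitrogen, and how far apart do the two stand in electronic energy and in free energy?

The reactant of the first reaction is a six-membered ring of three carbons and three nitrogens. Going round from C9, the ring atoms are a methylene carbon, C8, N12, N10 and N4, and N4 closes the ring onto C9. C9 bears an exocyclic methylene group through a carbon-carbon double bond, and C8 bears a methyl group. Two double bonds stand inside the ring too, one between C8 and N12 and one between N10 and N4, while N12 and N10 are joined by a single bond. The three nitrogens form an unbroken chain with a carbon at each end, C8 beside N12 and C9 beside N4. None of the three nitrogens carries a hydrogen, and neither C8 nor C9 does. All seven hydrogens of the molecule sit on the three other carbons: two on the exocyclic methylene group, two on the ring methylene carbon and three on the methyl group. No formal charge appears anywhere in the drawing.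

In the ring opening, C8-C9 forms, a new bond between two carbons that are linked through the ring methylene carbon in the reactant, and C9-N4 breaks. The new bond closes a three-membered ring of C8, C9 and the methylene carbon between them, and the six-membered ring is gone. C9 keeps its exocyclic methylene group, and C8 keeps its methyl group. Along the nitrogen chain, C8-N12 drops to a single bond and N10-N12 rises to a double bond. N4, cut from C9, ends up as the terminal atom of a chain of three nitrogens hanging from C8 through N12: an azide group, drawn with a formal plus on N10 and a formal minus on N4. C8 now has four single bonds, to the methyl group, the ring methylene carbon, C9 and N12. Every carbon-hydrogen bond of the reactant is still there in the product. The five named atoms are the reacting atoms, and at the saddle point they form a ring of five atoms.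

The reactant of the second reaction is also a six-membered ring, here of four carbons and two nitrogens, with a carbonyl group on one ring carbon. Going round from the carbonyl carbon, the ring atoms are two carbons with one hydrogen each, a nitrogen with one hydrogen, C5 with its hydrogen H5, and N7, which bears no hydrogen and closes the ring onto the carbonyl carbon. C5 stands between the two ring nitrogens. The molecule has four hydrogens, three on carbon and one on nitrogen, and its drawing shows no formal charge. Here a single hydrogen moves: C5-H5 breaks and N7-H5 forms, which carries H5 over to the neighbouring ring atom. The ring stays six-membered, with the same six atoms in the same sequence, and the carbonyl group and the other three hydrogens stay where they are. In the product N7 bears the former H5, C5 bears no hydrogen and carries a formal minus, and the nitrogen on the other side of C5 keeps its hydrogen and carries a formal plus. H5, C5 and N7 are the reacting atoms, and at the saddle point they form a ring of three atoms.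

Side by side, the two drawings share several features. Each reactant is a neutral six-membered ring with nitrogen in it, and each product carries a formal plus and a formal minus on two bonded atoms. In each reaction one atom leaves one neighbour for another: a ring carbon in the first reaction, a hydrogen in the second. The drawings part in what happens to the ring: the first reaction replaces a six-membered ring by a three-membered one and frees a chain of nitrogens from it, while the second leaves the ring whole. The first reactant has eight atoms other than hydrogen and no oxygen; the second has seven, one of them the oxygen of the carbonyl group. The bond made in the first reaction joins carbon to carbon and the one lost joins carbon to nitrogen; in the second, the bond made joins nitrogen to hydrogen and the one lost joins carbon to hydrogen. Across the two drawings, one or more of the bonds that form or break in the second reaction end at a hydrogen atom, in the first reaction none does; both start from one molecule and end as one; the two are paired because their electronic barriers lie within 5.0 kcal/mol, their heavy atoms within three, they share no molecule and are not of one class.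

The level is ωB97M-V/def2-TZVP on geometries from B3LYP-D3(BJ)/def2-SVP in the gas phase throughout; each barrier is counted from the minimum at the reactant end of the path. Temperature 298.15 K; zero-point and thermal terms from a frequency calculation at B3LYP-D3(BJ)/def2-SVP. The first reaction's barrier in kcal/mol: electronic energy 69.6; with zero-point energy 67.3; enthalpy 67.5; free energy (harmonic, 1 atm) 67.4; free energy (low modes after Grimme, 1 M) 67.3. For the second reaction, in kcal/mol: 74.0 in electronic energy, 70.0 with zero-point energy, 70.2 as an enthalpy, 70.0 as a free energy (harmonic, 1 atm), 70.0 as a free energy (low modes after Grimme, 1 M). From 1 atm to 1 M neither free-energy barrier moves: in each reaction one species becomes one saddle point. The low modes' treatment after Grimme moves the first reaction's barrier by -0.1 and the second's by 0.0 kcal/mol in the last step, apart from the standard state.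

The second reaction's barrier is the higher in both: by 4.4 kcal/mol in electronic energy and by 2.7 kcal/mol in free energy (low modes after Grimme, 1 M), a gap narrower by 1.7 kcal/mol. Zero-point energy gives +1.7, the step to enthalpy 0.0, the step to free energy +0.1 and the last step -0.1 kcal/mol to the first reaction's barrier less the second's: in sum +1.7 kcal/mol, from -4.4 kcal/mol in electronic energy to -2.7 kcal/mol in free energy (low modes after Grimme, 1 M); a plus raises the first reaction's barrier against the second's. Of the four steps zero-point energy moves the gap most; that step leads in 74 of every 100 pairs of this kind (a hydrogen at the changing bonds in one reaction alone; both from one molecule to one) drawn as this one is, computed alike, in which one step leads at all. With zero-point energy the second reaction's barrier changes by -4.0 and the first reaction's by -2.3 kcal/mol: the lower step, by 1.7 kcal/mol, is the second reaction's.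

C5-H5, the bond that breaks in the second reaction, joins the hydrogen H5 to the ring carbon C5, which stands between N7 and the other ring nitrogen. The first reaction has seven modes above 2,500 cm-1 in the reactant and seven at the saddle point; the second has four and three; in both the first count equals the number of bonds to hydrogen atoms; C5-H5, the one bond to hydrogen that breaks in the second reaction, stands beside one such mode that is missing at its saddle point; the first reaction has no bond to hydrogen that breaks and keeps every such mode. For the bonds to hydrogen on one side and everything else on the other, the first reaction's zero-point step has +0.1 from the modes above 2,500 cm-1 and -2.4 kcal/mol from all other modes together, the second's -4.5 and +0.5 kcal/mol: the part of the modes above 2,500 cm-1 is the lower in the second reaction, by 4.6 kcal/mol. The ring opening and the hydrogen shift make up one pair: in this pair, as in 79 of 100 of its kind, the lower zero-point step is that of the reaction with a hydrogen among the atoms whose bonds form or break; here every pair of the kind is counted, whichever step leads, and only the two zero-point steps are compared. The modes above 2,500 cm-1 are the stretches of the bonds to hydrogen; in the second reaction the hydrogen whose bond breaks has no such stretch at the saddle point, and that stretch's zero-point energy comes off the barrier; of the 4.6 kcal/mol that the modes above 2,500 cm-1 put between the two zero-point steps, all other modes together take back 2.9 kcal/mol.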